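`[Cl:8][C:4][Cl:2].N#CC[C:7]#[CH:5]`

Note to self, reading the drawing: two chlorines, Cl8 and Cl2, sit on the carbene carbon C4, a cyanomethyl group sits on the alkyne carbon C7, and the other alkyne carbon, C5, carries a hydrogen: `[Cl:8][C:4][Cl:2].N#CC[C:7]#[CH:5]>>N#CC[C:7]1=[CH:5][C@@:4]1([Cl:8])[Cl:2]`. The step drawn here, read from left to right, is an addition of a singlet carbene to an alkyne (a cyclopropene forms).

Left side: dichlorocarbene, whose C4 has no hydrogen, and an alkyne whose cyano group stands one methylene away from C7. Right side: a single molecule, a dichlorinated cyclopropene. The ring of this product has three members. Two bonds form, C4-C5 and C4-C7, and no bond breaks as drawn. C4 has two bonds on the left and four on the right. C5-C7, drawn triple on the left, is drawn double on the right, where it is the ring's double bond.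

Each reaction energy is the difference between the separate, relaxed molecules of the two sides: what the product side has, less what the reactant side has; a single level serves throughout, B3LYP-D3(BJ)/def2-SVP in the gas phase, for geometries and harmonic frequencies too; throughout this class two molecules become one; each species counts as an ideal gas at 1 atm, 298.15 K. A correction of +15.3 kcal/mol leads from this step's reaction energy of -72.1 kcal/mol in electronic energy to -56.8 kcal/mol in free energy. Two molecules end as one, so free motion has turned into vibration: the entropy term alone comes to +12.4 kcal/mol; the rest of the correction, +2.9 kcal/mol, is zero-point energy and thermal enthalpy. Over all 22,021 computed steps in which two molecules become one, whatever their class, none larger than 28 non-hydrogen atoms, +18.1 kcal/mol is the median correction, and from +16.1 kcal/mol to +19.7 kcal/mol lie four in five; where no class is known, add 18.1 kcal/mol to the electronic reaction energy and keep a margin of 2.0 kcal/mol. That margin comes from the classes counted, most of them cycloadditions, and does not hold for every class: many steps that join two molecules add only about 15 kcal/mol. Set apart as this class, 239 counted steps show a median correction of +16.0 kcal/mol, with +15.2 kcal/mol to +16.9 kcal/mol for four in five; this step's own correction lies inside that range. To estimate the reaction energy in free energy of a further step of this class, add 16.0 kcal/mol to its electronic reaction energy and allow 0.9 kcal/mol (how far that range reaches from its median); neither margin says how accurate a reaction energy is at this level: each measures the spread of the correction. Here the rule by the count of molecules yields -54.0 kcal/mol and the calculation -56.8 kcal/mol: a gap of 2.8 kcal/mol, outside that rule's margin of 2.0 kcal/mol. With the class's median instead, -72.1 kcal/mol plus 16.0 kcal/mol makes -56.1 kcal/mol, 0.7 kcal/mol away from the computed -56.8 kcal/mol, inside the class's margin of 0.9 kcal/mol; here the class's rule comes nearer.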